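In `C[C:4]1=[CH:1][C:6]1(C)[CH:3](C)[CH3:7]>>C[C:4]1=[C:6](C)[CH2:1]1.C[CH:3]=[CH2:7]` the bond to be made is C1-H7, and the bonds to be broken are C7-H7 and C3-C6. In this step, as in every member of its class, a carbon-hydrogen bond forms, a carbon-carbon bond breaks, a carbon-hydrogen bond breaks, two carbon-carbon single bonds become double bonds and a carbon-carbon double bond becomes a single bond; the members are steps that start from one molecule, all from two public data sets and recomputed here. Membership goes by the changing bonds and by which of them share an atom, not by what else the molecule bears; the largest member has 10 non-hydrogen atoms. The reactant is a single hydrocarbon built on a three-membered ring of C1, C4 and C6, with a double bond between C4 and C1. C4 bears a methyl group, C1 bears one hydrogen, and C6 is a saturated ring carbon bearing a methyl group and an isopropyl group. The isopropyl group is attached through C3, which bears one hydrogen and two methyl groups. C7 is the carbon of one of these methyl groups, and H7 is one of its three hydrogens. C3-C6 is the one bond between ring and side chain, and when it breaks the reactant separates into two molecules. H7 is transferred from C7 to the ring carbon C1, and C1 and C7 are not bonded to each other in the drawn reactant. C4-C6 rises to a double bond and C4-C1 drops to a single bond, giving a ring product in which C1 is a methylene carbon bearing the former H7, and C4 and C6 each bear a methyl group. C3-C7 rises to a double bond in the second product, propene, with a methyl group on C3 and C7 as its methylene end. Barriers from the minimum at the reactant end of the path, in electronic energy, in the gas phase, on geometries optimised at B3LYP-D3(BJ)/def2-SVP. From B3LYP-D3(BJ)/def2-SVP to ωB97M-V/def2-TZVP this step's barrier goes from 55.2 kcal/mol to 62.4 kcal/mol: by +7.2 kcal/mol. Among the 50 steps of its class computed alike the median move is +6.9 kcal/mol; between +5.2 kcal/mol and +10.1 kcal/mol lie eight of ten: this step lies inside that span. The rule to carry over to a next step of this class computed alike: barrier at B3LYP-D3(BJ)/def2-SVP plus the class's median gives the barrier at ωB97M-V/def2-TZVP, within 3.2 kcal/mol for eight of ten or more of the steps counted. This step's own barriers, 55.2 kcal/mol at B3LYP-D3(BJ)/def2-SVP and 62.4 kcal/mol at ωB97M-V/def2-TZVP, differ by 7.2 kcal/mol; the sum with the median, 62.1 kcal/mol, is 0.3 kcal/mol off, within the allowance. The 50 steps counted include this step.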